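`O=C(C(F)(F)F)[CH2:8][CH2:4][O:7][CH:5]=[O:3]`

The single change between the two structures sits on C8: a trifluoroacetyl group in `O=COCCC(=O)C(F)(F)F`, a 4-(methoxycarbonyl)phenyl group in `COC(=O)c1ccc(CCOC=O)cc1`. The formate end and the two-carbon chain are identical. For the trifluoroacetyl member the step is drawn as `O=C(C(F)(F)F)[CH2:8][CH2:4][O:7][CH:5]=[O:3]>>[OH:3][CH:5]=[O:7].O=C(C(F)(F)F)[CH:8]=[CH2:4]`, and the labels mean the same in both members. H8 leaves C8 for O3: H8-C8 breaks, H8-O3 forms and C4-O7 breaks, while C4-C8 and O7-C5 rise to double bonds and C5-O3 drops to a single bond. The reacting atoms form a ring of six atoms at the transition state. The varied group stands directly on C8, an atom that loses a bond.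

What has to be known before anything is claimed? Does this group touch the barrier at all, and by how much? Which bonds differ at the transition state, and in which direction?

Energies need a convention: what follows is electronic energy at ωB97M-V/def2-TZVP on geometries from B3LYP-D3(BJ)/def2-SVP in the gas phase wherever nothing else is named, with each barrier counted from the reactant at its lowest located minimum. In the calculation, from the 4-(methoxycarbonyl)phenyl member to the trifluoroacetyl member the barrier in electronic energy above the reactant at its lowest located minimum at ωB97M-V/def2-TZVP//B3LYP-D3(BJ)/def2-SVP in the gas phase goes down by 9.8 kcal/mol, from 49.8 kcal/mol to 40.0 kcal/mol.

A barrier is one number; the bonds at the saddle point need a measure of their own, and by bond order is meant the Wiberg bond order in the IAO basis, at B3LYP-D3(BJ)/def2-SVP. The bond to start with is H8-C8, on the very atom that carries the group. How far has it come? The share of its change in bond order that H8-C8 has made at the transition state of the 4-(methoxycarbonyl)phenyl member, 58%, is smaller than that at the transition state of the trifluoroacetyl member, 72%. The hydrogen has to arrive somewhere, and at the receiving end, the share of its change in bond order that H8-O3 has made at the transition state of the 4-(methoxycarbonyl)phenyl member, 52%, is smaller than that at the transition state of the trifluoroacetyl member, 67%. What of the other bond that breaks, on the neighbour of C8? The share of its change in bond order that C4-O7 has made at the transition state of the trifluoroacetyl member, 38%, is smaller than that at the transition state of the 4-(methoxycarbonyl)phenyl member, 52%.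

How do these bonds stand to one another within each member? At the transition state of the trifluoroacetyl member, H8-O3 is further along than C4-O7, and at the transition state of the trifluoroacetyl member, C4-O7 is less advanced than H8-C8. For the other member, C4-O7 and H8-O3 are about equally far along at the transition state of the 4-(methoxycarbonyl)phenyl member.

How evenly do the bonds change? The synchronicity at the transition state of the 4-(methoxycarbonyl)phenyl member, 0.96, is larger than that at the transition state of the trifluoroacetyl member, 0.82. And the three bonds as a group? The mean share of their change in bond order that the three forming and breaking bonds have made at the transition state of the 4-(methoxycarbonyl)phenyl member, 54%, and that at the transition state of the trifluoroacetyl member, 59%, are about the same, and the transition state is central in both members.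

Where does the step end? The reaction energy in electronic energy between the separate, relaxed molecules of the two sides at ωB97M-V/def2-TZVP//B3LYP-D3(BJ)/def2-SVP in the gas phase for the 4-(methoxycarbonyl)phenyl member, 16.2 kcal/mol, and that for the trifluoroacetyl member, 16.7 kcal/mol, are about the same. The method behind the geometries has its own pair of barriers: the barrier in electronic energy above the reactant at its lowest located minimum at B3LYP-D3(BJ)/def2-SVP in the gas phase for the 4-(methoxycarbonyl)phenyl member, 45.1 kcal/mol, is higher than that for the trifluoroacetyl member, 36.3 kcal/mol.

Does the barrier in this pair go along with how far H8-C8 has come?

In this pair the lower barrier in electronic energy above the reactant at its lowest located minimum at ωB97M-V/def2-TZVP//B3LYP-D3(BJ)/def2-SVP in the gas phase goes with the larger share of its change in bond order that H8-C8 has made at the transition state.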